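`C=C[N:8]=[N+:7]=[N-:3].c1coc([C:6]#[CH:2])n1>>C=C[n:8]1[n:7][n:3][c:6](-c2ncco2)[cH:2]1`

`CC[N:8]=[N+:7]=[N-:3].c1coc([C:6]#[CH:2])n1>>CC[n:8]1[n:7][n:3][c:6](-c2ncco2)[cH:2]1`

Taken from left to right as drawn, the one reaction is a 1,3-dipolar cycloaddition of an azide to an alkyne and so is the other.

One group is swapped between the two structures: the substituent on N8 is vinyl in the vinyl member and ethyl in the ethyl member, with a carbon-carbon double bond in the one and a carbon-carbon single bond in the other. Left-hand side, each member: two separate molecules. One is the azide, a chain N8, N7, N3 with double bonds N8-N7 and N7-N3, a formal plus charge on N7 and a formal minus charge on N3. The other is the alkyne, with the triple bond C2-C6, a hydrogen on C2 and an oxazole ring on C6. Right-hand side, each member: one molecule, built on a triazole ring of five atoms, N8, N7, N3, C6, C2. New bonds: N8-C2 and N3-C6. Nothing is gone outright: N8-N7, N7-N3 and C2-C6 all remain as bonds of the triazole ring, where the left-hand side draws them as double, double and triple. The changed group sits directly on N8, on the end of the azide on the left and on a ring nitrogen on the right. N8 is thus an atom whose bonds change, one end of the new bond N8-C2.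

The four reaction energies are electronic energies, computed at B3LYP-D3(BJ)/def2-SVP; right-hand side less left-hand side, taken between the separate, relaxed molecules of the two sides: that is either member's reaction energy; which member has the lower, that is the more negative, reaction energy is said only for differences above 1.0 kcal/mol; structures are not part of the comparison: reactants and products are the gas-phase ones in both media.

The reaction energies in the gas phase are -74.9 kcal/mol (the vinyl member) and -78.4 kcal/mol (the ethyl member): the ethyl member is lower in reaction energy by 3.5 kcal/mol.

In a conductor-like polarizable continuum model of toluene, -75.6 kcal/mol is computed as the reaction energy of the vinyl member, -79.3 kcal/mol as that of the ethyl member; the difference comes to 3.7 kcal/mol, and the lower value belongs to the ethyl member.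

The difference, the ethyl member's reaction energy less the vinyl member's, is itself a reaction energy: that of a formal exchange, the ethyl member's reaction run forwards and the vinyl member's run backwards.

The step from the gas phase to the conductor-like model of toluene changes the reaction energy of the vinyl member by -0.7 kcal/mol and that of the ethyl member by -0.9 kcal/mol: the difference goes from -3.5 kcal/mol to -3.7 kcal/mol, a change of 0.2 kcal/mol.

The count for this class covers 420 pairs built from 327 reactions: a reaction energy shifts by 0.6 kcal/mol in the median, a difference by 0.2 kcal/mol (sizes only); eight in ten differences change by 0.6 kcal/mol at most; a lower member can be named in the gas phase in 264 pairs: in the conductor-like model of toluene the same member is lower in 237, the other in none, and the call is too close in 27; that count includes this pair.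

Looking ahead to the next pair of this class, the difference in the gas phase serves as the estimate in the conductor-like model of toluene, to within 0.6 kcal/mol eight times out of ten; the lower member stays the lower in 237 of 264 pairs that can be ranked; the 0.2 kcal/mol of a difference compares with 0.6 kcal/mol for a reaction energy on its own: at least double; what is measured is the change of medium, not the error of the continuum model.

In this pair the difference changes by 0.2 kcal/mol, within the rule's 0.6 kcal/mol; and the ethyl member keeps the lower reaction energy from the gas phase to the conductor-like model of toluene.

How often such an estimate holds was counted on some computed cases of the class; for further cases it may hold less often.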